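Study note: one saddle point, several barriers. What is drawn: `CCOC(=O)[C:2]#[N+:8][S-:9].CCN(C)[C:4]#[N:3]>>CCOC(=O)[c:2]1[n:8][s:9][c:4](N(C)CC)[n:3]1`. On the left, C2 carries the ethyl ester group and is triple-bonded to N8, which has a formal plus charge. S9 hangs on N8 and has the formal minus charge. In the partner, C4 carries an amino nitrogen with one ethyl and one methyl group, and C4 is triple-bonded to N3. The product on the right has a five-membered ring. Two bonds form, C2-N3 and S9-C4. In that ring N3 links C2 to C4, and S9 links N8 to C4, so the ester group stays on C2 and the amino group stays on C4.

The step drawn here, read from left to right, is a 1,3-dipolar cycloaddition of a nitrile sulfide to a cyano group.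

Questions for these notes: how high is the climb from the two separate molecules to the saddle point? Which number do I quote when someone says "the barrier"? Which way does each change in the kind of energy move it, and how far?

To start, energies are given in electronic energy at ωB97M-V/def2-TZVP//B3LYP-D3(BJ)/def2-SVP in the gas phase and a barrier is counted from the separated molecules, unless something else is named. On that footing the calculation finds a barrier of 5.7 kcal/mol above the separated molecules, in electronic energy at ωB97M-V/def2-TZVP//B3LYP-D3(BJ)/def2-SVP in the gas phase.

Next on the ladder is zero-point energy. With it the step has a barrier of 6.4 kcal/mol above the separated molecules, in electronic energy with zero-point energy at ωB97M-V/def2-TZVP//B3LYP-D3(BJ)/def2-SVP in the gas phase. The barrier, counted from the separated molecules, moves by 0.7 kcal/mol when electronic energy with zero-point energy takes the place of electronic energy at B3LYP-D3(BJ)/def2-SVP in the gas phase: the two values count as about the same. Enthalpy is the next rung, and here the step shows a barrier of 6.1 kcal/mol above the separated molecules, in enthalpy at ωB97M-V/def2-TZVP//B3LYP-D3(BJ)/def2-SVP in the gas phase. The barrier, counted from the separated molecules, moves by 0.4 kcal/mol when enthalpy takes the place of electronic energy at B3LYP-D3(BJ)/def2-SVP in the gas phase: the two values count as about the same.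

Now free energy. Taken for activation, it is the difference between the saddle point and the starting molecules, each in its standard state, and it is the quantity that goes into a rate constant. With all modes treated as harmonic, the step has a barrier of 19.1 kcal/mol above the separated molecules, in free energy (harmonic, 1 atm) at ωB97M-V/def2-TZVP//B3LYP-D3(BJ)/def2-SVP in the gas phase. The barrier, counted from the separated molecules, rises by 13.4 kcal/mol when free energy (harmonic, 1 atm) takes the place of electronic energy at B3LYP-D3(BJ)/def2-SVP in the gas phase.

The low modes get their own treatment next, and the step then shows a barrier of 20.1 kcal/mol above the separated molecules, in free energy (low modes after Grimme, 1 atm) at ωB97M-V/def2-TZVP//B3LYP-D3(BJ)/def2-SVP in the gas phase. The barrier, counted from the separated molecules, rises by 14.4 kcal/mol when free energy (low modes after Grimme, 1 atm) takes the place of electronic energy at B3LYP-D3(BJ)/def2-SVP in the gas phase.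

Last on the ladder comes the standard state, taken per litre in place of the pressure convention. The harmonic treatment then gives a barrier of 17.2 kcal/mol above the separated molecules, in free energy (harmonic, 1 M) at ωB97M-V/def2-TZVP//B3LYP-D3(BJ)/def2-SVP in the gas phase. The treatment of low modes gives a barrier of 18.2 kcal/mol above the separated molecules, in free energy (low modes after Grimme, 1 M) at ωB97M-V/def2-TZVP//B3LYP-D3(BJ)/def2-SVP in the gas phase.

That covers the climb. Where does the step lead? The calculation closes the path with a -59.9 kcal/mol reaction energy between the minima at the two ends of the path, in electronic energy at ωB97M-V/def2-TZVP//B3LYP-D3(BJ)/def2-SVP in the gas phase. The path also shows a -50.5 kcal/mol reaction energy between the minima at the two ends of the path, in electronic energy at B3LYP-D3(BJ)/def2-SVP in the gas phase.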